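`COC(=O)[N-:1][N+:6](C)=[CH2:9].Fc1cccc([C:2]#[CH:3])c1>>COC(=O)[N:1]1[N:6](C)[CH2:9][C:2](c2cccc(F)c2)=[CH:3]1`

`C[N+:6](=[CH2:9])[N-:1]C(=O)C(F)(F)F.Fc1cccc([C:2]#[CH:3])c1>>C[N:6]1[CH2:9][C:2](c2cccc(F)c2)=[CH:3][N:1]1C(=O)C(F)(F)F`

The two reactions drawn here belong to one class: read from left to right, each is a 1,3-dipolar cycloaddition of an azomethine imine to an alkyne.

The single change between the two structures lies in the acyl group of the azomethine imine: the carbonyl carbon bonded to N1 carries a methoxy group in the methoxy member and a trifluoromethyl group in the trifluoromethyl member. Each azomethine imine holds the chain C9, N6, N1. C9 is a methylene end joined by a double bond to N6, N6 carries a methyl group and the positive formal charge, and N1 carries the negative formal charge and the acyl group. The partner in both reactions is the same terminal alkyne, with C2 triple-bonded to C3. C2 bears a benzene ring with fluorine meta to the alkyne, and C3 bears hydrogen.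

Two bonds form in each reaction: C9-C2 and N1-C3. The drawing shows no bond that breaks. C9-N6 drops to a single bond, and C2-C3 drops to a double bond. The changed group stands on the carbonyl carbon, an atom that gains no bond and sits next to N1, which gains one.

Each product is a neutral five-membered ring with two adjacent nitrogen atoms and one carbon-carbon double bond. The ring runs N1, N6, C9, C2, C3: N1 keeps the acyl group, N6 the methyl group, C2 the fluorophenyl ring and C3 its hydrogen.

Two barriers that lie 1.0 kcal/mol or less apart count as too close to call; for either member a barrier is the height above the separated molecules; the numbers compared are electronic energies in the gas phase; the geometries come from B3LYP-D3(BJ)/def2-SVP for both levels.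

The methoxy member's barrier stands at 10.2 kcal/mol and the trifluoromethyl member's at 12.6 kcal/mol at M06-2X/def2-TZVP; the methoxy member's is the lower by 2.4 kcal/mol.

The methoxy member comes to a barrier of 8.8 kcal/mol at ωB97M-V/def2-TZVP, the trifluoromethyl member to one of 11.1 kcal/mol; the gap is 2.3 kcal/mol, and the lower barrier is the methoxy member's.

With the change of level the methoxy member's barrier moves by -1.4 kcal/mol and the trifluoromethyl member's by -1.5 kcal/mol; taken as the trifluoromethyl member's barrier less the methoxy member's, the gap is +2.4 kcal/mol at M06-2X/def2-TZVP and +2.3 kcal/mol at ωB97M-V/def2-TZVP, a move of 0.1 kcal/mol.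

Over 259 counted pairs, made of 252 reactions of this class, the median size of a barrier's move is 1.0 kcal/mol, that of a gap's move 0.2 kcal/mol; 0.4 kcal/mol or less is the move of eight gaps in ten; 197 of the pairs have a gap that is called at M06-2X/def2-TZVP: at ωB97M-V/def2-TZVP the order is kept in 196 of these, turned round in none and too close to call in 1; this pair is among those counted.

Where a further pair of the class comes in, the estimate of the gap at ωB97M-V/def2-TZVP is the gap at M06-2X/def2-TZVP, to within 0.4 kcal/mol in eight cases of ten; a barrier by itself moves by 1.0 kcal/mol in the median, at least twice as far as a gap (0.2 kcal/mol); none of these numbers says how accurate either level is.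

This pair's own move of the gap, 0.1 kcal/mol, lies within the 0.4 kcal/mol that covers eight cases of ten; the pair's order holds: the methoxy member has the lower barrier at M06-2X/def2-TZVP and at ωB97M-V/def2-TZVP.

How often such an estimate holds was counted on some computed cases of the class; for further cases it may hold less often.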